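`CC[C:3]([CH:9]=[CH2:5])=[CH2:2].O=C[CH:1]=[CH2:6]`

Six atoms carry everything here: C1, C2, C3, C9, C5, C6. At the saddle point these reacting atoms form a ring of six atoms. I start there and read the rest off the drawings.

The diene is `CC[C:3]([CH:9]=[CH2:5])=[CH2:2]`. It has an ethyl group on C3. C3 is double-bonded to C2, and C9 is double-bonded to C5. C3 and C9 are joined by a single bond. The other partner is `O=C[CH:1]=[CH2:6]`. Its aldehyde group stands on C1, and C1 is double-bonded to C6.

Now the product, `CC[C:3]1=[CH:9][CH2:5][CH2:6][C@@H:1](C=O)[CH2:2]1`. I compare bond by bond. C5-C6 forms. C2-C1 forms. That makes two new bonds, one at each end of the diene. C9-C3 rises to a double bond. C5-C9 drops to a single bond. C3-C2 drops to a single bond. C6-C1 drops to a single bond. The product is a cyclohexene, with the ethyl group on C3 and the aldehyde group on C1. C2 lies between those two carbons.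

The shape at the saddle point is exo, with the diene s-cis. I take that as given and move on.

Next I need an energy, and I need to fix what my numbers mean. I settle the convention now: what follows is electronic energy at B3LYP-D3(BJ)/def2-SVP in the gas phase wherever nothing else is named, with each barrier counted from the separated molecules. The saddle point and the minima on both sides were optimised at that level. Every other level is a single point on those geometries.

How high is the barrier at the geometry's own level? The optimised structures yield a barrier in electronic energy above the separated molecules at B3LYP-D3(BJ)/def2-SVP in the gas phase that comes to 10.3 kcal/mol. And what does the ring closure give back? The calculation finds a -45.6 kcal/mol reaction energy in electronic energy between the separate, relaxed molecules of the two sides at B3LYP-D3(BJ)/def2-SVP in the gas phase.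

What do the other levels make of the same saddle point? I take them one by one. M06-2X comes next, with a barrier in electronic energy above the separated molecules at M06-2X/6-311+G(d,p)//B3LYP-D3(BJ)/def2-SVP in the gas phase that comes to 15.3 kcal/mol. As for the shift, set against B3LYP-D3(BJ)/def2-SVP, M06-2X/6-311+G(d,p)//B3LYP-D3(BJ)/def2-SVP raises the barrier, counted from the separated molecules, by 5.1 kcal/mol, both in electronic energy in the gas phase. The reaction side comes out as a -45.9 kcal/mol reaction energy in electronic energy between the separate, relaxed molecules of the two sides at M06-2X/6-311+G(d,p)//B3LYP-D3(BJ)/def2-SVP in the gas phase.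

Then I turn to ωB97X-D, starting with the geometry's own basis set. Here I get a barrier in electronic energy above the separated molecules at ωB97X-D/def2-SVP//B3LYP-D3(BJ)/def2-SVP in the gas phase that comes to 14.3 kcal/mol. Set against B3LYP-D3(BJ)/def2-SVP, ωB97X-D/def2-SVP//B3LYP-D3(BJ)/def2-SVP raises the barrier, counted from the separated molecules, by 4.0 kcal/mol, both in electronic energy in the gas phase. For the products I note a -53.6 kcal/mol reaction energy in electronic energy between the separate, relaxed molecules of the two sides at ωB97X-D/def2-SVP//B3LYP-D3(BJ)/def2-SVP in the gas phase.

One level is left. It yields a barrier in electronic energy above the separated molecules at ωB97X-D/6-311+G(d,p)//B3LYP-D3(BJ)/def2-SVP in the gas phase that comes to 16.5 kcal/mol. Beside it stands a -47.5 kcal/mol reaction energy in electronic energy between the separate, relaxed molecules of the two sides at ωB97X-D/6-311+G(d,p)//B3LYP-D3(BJ)/def2-SVP in the gas phase. I close with its shift: set against B3LYP-D3(BJ)/def2-SVP, ωB97X-D/6-311+G(d,p)//B3LYP-D3(BJ)/def2-SVP raises the barrier, counted from the separated molecules, by 6.2 kcal/mol, both in electronic energy in the gas phase.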